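Which groups sit at the reacting atoms of `COc1ccc([SiH2:2][CH2:6]/[CH:1]=[CH:8]/C)cc1>>COc1ccc([SiH2:2][C@H:8](C)[CH:1]=[CH2:6])cc1`?

The step drawn here, read from left to right, is a 1,3-silyl shift of an allylsilane.

Si2 carries two hydrogens, a benzene ring and C6. The ring bears a methoxy group para to Si2. C6 is a methylene carbon, joined to Si2 on one side and to C1 on the other. C1 bears one hydrogen and is joined by a double bond to C8. C8 bears one hydrogen and a methyl group. The double bond is drawn trans: C6 on C1 and the methyl group on C8 stand across it from each other.

Which atoms belong to the change? There are four: Si2 and the three carbons C6, C1 and C8. The benzene ring, the methoxy group, the methyl group and the two hydrogens on Si2 stay attached as they are drawn in the reactant.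

Which bonds change? Si2-C6 breaks and Si2-C8 forms. C6-C1 rises to a double bond. C1-C8 drops to a single bond. Silicon has four bonds on each side of the arrow, and each of the three carbons keeps its count of hydrogens, with no hydrogen passing from one atom to another.

What is new in the product `[CH2:6]=[CH:1][C@@H:8](C)[SiH2:2]c1ccc(OC)cc1`? C8 now bears silicon, a methyl group, a hydrogen and C1, four different groups, and it is drawn as a stereocentre of one configuration. C6 is now a terminal methylene carbon at the end of a vinyl group.

Gas phase, electronic energies, barriers from the reactant at its lowest located minimum; the geometries come from B3LYP-D3(BJ)/def2-SVP.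

This step's barrier is 44.6 kcal/mol at M06-2X/def2-TZVP and 45.9 kcal/mol at ωB97M-V/def2-TZVP: it moves by +1.3 kcal/mol.

That move has a median of +1.5 kcal/mol in its class (34 steps computed alike) and runs from +1.1 kcal/mol to +1.9 kcal/mol in eight of ten: this step lies inside that span.

A next step of this class computed alike: its barrier at M06-2X/def2-TZVP plus the class's median, give or take 0.4 kcal/mol, is what to expect at ωB97M-V/def2-TZVP: it held in eight of ten or more of these steps.

For this step the sum is 46.1 kcal/mol and the barrier at ωB97M-V/def2-TZVP 45.9 kcal/mol: 0.2 kcal/mol apart, within the allowance.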